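What could the forecaster see? It had the drawing that now stands on our board: `C[C@@H:7]([OH:5])[CH2:1][C:2]#N>>C[C@H:7]([C:2]#N)[CH2:1][OH:5]`. It saw the structures, the bonds that change, the level and the medium, and it saw no number of the calculation. So let us read the drawing the same way. On the left, C7 carries a methyl group, the hydroxyl oxygen O5 and the methylene carbon C1. C1 in turn carries C2, the carbon of the cyano group. On the right, C7 carries the cyano group and O5 is bound to C1. Two bonds form, C7-C2 and O5-C1. Two bonds break, C1-C2 and C7-O5.

The forecaster pictured the cyano group and the hydroxyl oxygen trading places between C1 and C7. It expected a four-membered ring of C1, C7, C2 and O5 at the transition state, with all four atoms partly bonded at once. The forecaster argued that there was no catalyst, no ionization and no solvent to help with charge. It reasoned that two strong bonds would have to be paid for by replacements only partly made. The forecaster thought that neither bridging group would gain enough to make this cheap. It guessed a figure for the barrier from that cost.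

The forecaster judged the two sides to be of closely similar stability, a secondary alcohol with a primary nitrile against a primary alcohol with a secondary nitrile. It inferred that the transition state should stand near the middle of the path. C7-C2 was expected to be stretched beyond a normal carbon-carbon bond and to stay inside a nonbonded contact. The forecaster reasoned that O5-C1 should be the shorter of the two forming bonds, since oxygen should bridge more compactly than carbon.

Now we turn to the calculation, and to the height of the climb. What follows is electronic energy at ωB97M-V/def2-TZVP on geometries from B3LYP-D3(BJ)/def2-SVP in the gas phase wherever nothing else is named, with each barrier counted from the minimum at the reactant end of the path. For this step we arrive at a barrier in electronic energy above the minimum at the reactant end of the path at ωB97M-V/def2-TZVP//B3LYP-D3(BJ)/def2-SVP in the gas phase that comes to 99.8 kcal/mol. The blind forecast of 65.0 kcal/mol for the barrier in electronic energy above the minimum at the reactant end of the path at ωB97M-V/def2-TZVP//B3LYP-D3(BJ)/def2-SVP in the gas phase was 34.8 kcal/mol too low. The step as drawn comes with a reaction energy in electronic energy between the minima at the two ends of the path at ωB97M-V/def2-TZVP//B3LYP-D3(BJ)/def2-SVP in the gas phase that comes to 3.1 kcal/mol. At this level the step is somewhat more uphill than the forecast of closely similar stability suggested.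

Next we go to the geometry, one bond at a time. The carbon-carbon bond that forms finishes as C7-C2 measuring 1.47 Å at the product end of the path. On the way there stands C7-C2 measuring 2.38 Å at the transition state. The forecast of 2.10 Å for C7-C2 was 0.28 Å too short. For the new carbon-oxygen bond the path runs to O5-C1 measuring 1.41 Å at the product end of the path, by way of O5-C1 measuring 1.73 Å at the transition state. The forecast of 2.00 Å for O5-C1 was 0.27 Å too long. The two bonds that break begin as C1-C2 measuring 1.46 Å at the reactant end of the path and C7-O5 measuring 1.41 Å. Then come C1-C2 measuring 2.30 Å at the transition state and C7-O5 measuring 1.84 Å.

Lengths are one measure, and we can write a second one beside them on the board. Charges are IAO charges and bond orders are Wiberg bond orders in the IAO basis, at B3LYP-D3(BJ)/def2-SVP. Here the bond order of C7-C2 at the transition state, 0.18, is smaller than that of O5-C1, 0.55, and the bond order of C1-C2 at the transition state, 0.23, is smaller than that of C7-O5, 0.48. The charges deserve a line as well, for the two carbons that part company. We begin with C2 with a charge of 0.12 e at the reactant end of the path and C1 with a charge of -0.29 e, and next come C2 with a charge of -0.30 e at the transition state and C1 with a charge of -0.03 e.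

What remains is the look of the transition state. On the forming side, C7-C2 stands at 17% of its change in bond order, and O5-C1 stands at 54% of its change in bond order. On the breaking side, C1-C2 stands at 79% of its change in bond order, and C7-O5 stands at 53% of its change in bond order. The path runs in one stage. The four forming and breaking bonds have made 51% of their change in bond order on average at the transition state, with a synchronicity of 0.78 at the transition state. The blind forecast that the transition state would be central holds: this is a central transition state.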